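How far along its path does the saddle point of this step lie, how does that go with the reaction energy, and does this step go with its class?

At the reactant end of the path, where no bond has started to change, the molecule is `C1CC1[C:3](C1CC1)=[CH:9][CH2:2][N:6]=[N+:7]=[N-:5]`. The product end of the path is `C1CC1[C:3](C1CC1)([N:5]=[N+:7]=[N-:6])[CH:9]=[CH2:2]`. The step drawn here, read from left to right, is a [3,3]-sigmatropic shift of an allylic azide (Winstein rearrangement).

Read the reactant along its chain. N6 is the azide nitrogen bonded to carbon, N7 is the central nitrogen with a formal positive charge, and N5 is the terminal nitrogen with a formal negative charge and no bond to carbon. N6 sits on C2, a methylene carbon with two hydrogens. C2 is joined by a single bond to C9, which bears one hydrogen. C9 is joined by a double bond to C3, and C3 bears no hydrogen: its two remaining bonds go to two cyclopropyl groups. Those two groups are the only substituents on the reacting carbons apart from hydrogen, and both stand on C3.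

Now read the product the same way. C3 holds four single bonds: to N5, to C9 and to the two cyclopropyl groups. C9 and C2 make up a vinyl group, with one hydrogen on C9 and two on C2. The azide is attached through N5, and N6 is the terminal nitrogen, with the formal negative charge. N7 stays the central nitrogen with the formal positive charge. Both structures draw the azide with two double bonds between its three nitrogens.

Comparing the two structures gives the bond changes of the step. One bond forms, N5-C3, and one bond breaks, N6-C2. C2-C9 rises to a double bond, and C9-C3 drops to a single bond. The new bond ends at the carbon with the two cyclopropyl groups; the bond that breaks ends at the carbon with two hydrogens. The cyclopropyl groups are drawn alike in both structures.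

Counted from the minimum at the reactant end of the path, the energies are electronic, at B3LYP-D3(BJ)/def2-SVP in the gas phase; how far a bond has come is measured by the share made of its change in Wiberg bond order from end to end of the path. The barrier comes to 23.5 kcal/mol, the reaction energy to +3.6 kcal/mol. The saddle point has N5-C3 at 2.22 Å (bond order 0.28) and N6-C2 at 2.25 Å (bond order 0.28). 51%: so far, on the mean, the two forming and breaking bonds have come at the saddle point; over 55 steps of the class, computed alike, the median is 52%, and the middle eight tenths run from 50% to 54%: this step lies at the lower edge of that span, within a point of its end. Cut in two at their median reaction energy, +3.5 kcal/mol, these steps part so: the less uphill half has its saddle points at a median of 50%, the other half at 54%: in this class the bonds have come less far at the saddle points of the less uphill steps; this step is of the more uphill half. The 159 classes computed alike, cut in three by their median reaction energies: in the most downhill third (-108.0 kcal/mol to -34.6 kcal/mol) the classes' saddle points lie at a median of 26%, in the middle third at 39%, in the third at the uphill end (-9.5 kcal/mol to +38.3 kcal/mol) at 51%; this step's class, at +3.5 kcal/mol, is of the last third; for related steps textbooks know this direction, the more downhill the earlier the saddle point, as the Hammond postulate. Over the steps of this step's class the bond in N5-C3's place is the further along at the saddle point in 0 of every 100, the one in N6-C2's place in 93; in 7 the two are level or no call can be made; in this step N6-C2 is the further along. Within 2 points of the median of this step's class: there lie eight of ten or more of its steps, and so much a next step of the class has to allow for; less far the less uphill that next step is.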